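`C[c:6]1[n:4][cH:10][cH:5][n:8][n:11]1.C/[CH:9]=[CH:7]/C=O>>C[C@@:6]12[N:4]=[CH:10][C@@H:5]([N:8]=[N:11]1)[C@H:9](C)[C@H:7]2C=O`

`C[c:6]1[n:4][cH:10][cH:5][n:8][n:11]1.CS(=O)(=O)/[CH:7]=[CH:9]/C>>CS(=O)(=O)[C@@H:7]1[C@@:6]2(C)[N:4]=[CH:10][C@H:5]([N:8]=[N:11]2)[C@H:9]1C`

One class holds both reactions shown: taken from left to right as drawn, either one is a Diels-Alder reaction of an azine with an alkene or allene.

Only the group on C7 changes between the two drawings: a formyl group in the formyl member, a methylsulfonyl group in the methylsulfonyl member. On the left of each reaction stand two separate molecules. One is the same in both: a six-membered azine ring with nitrogens N4, N8 and N11 and carbons C5, C6 and C10, with a methyl group on C6. The other is an alkene with the double bond C7-C9, a methyl group on C9 and the changed group on C7. On the right stands one molecule, a bicycle with C5 and C6 as its bridgeheads. Two new bonds close it: C6-C7 and C5-C9. No bond between two atoms is lost outright. C7-C9 drops to a single bond, and so do C6-N11, N8-C5, C6-N4 and C10-C5 of the azine ring. N11-N8 and N4-C10 each rise to a double bond. The changed group sits on C7 on both sides, directly on an atom whose bonds change: on the left at one end of the alkene, on the right on the carbon joined to C6 and C9.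

A difference of 1.0 kcal/mol or less is too close to call; above that, the lower reaction energy is the more negative or less positive one; one definition serves both members: right-hand side less left-hand side, taken between the separate, relaxed molecules of the two sides; the same structures, those optimised at B3LYP-D3(BJ)/def2-SVP, are used at both levels; the four reaction energies are electronic energies, computed for the gas phase. The formyl member has a reaction energy of -9.5 kcal/mol at M06-2X/def2-TZVP, the methylsulfonyl member one of -14.5 kcal/mol; the methylsulfonyl member's reaction energy is the lower of the two, by 5.0 kcal/mol. The reaction energies at ωB97M-V/def2-TZVP are -12.8 kcal/mol (the formyl member) and -17.5 kcal/mol (the methylsulfonyl member): a difference of 4.7 kcal/mol, and the methylsulfonyl member lies lower. Subtracting the formyl member's reaction energy from the methylsulfonyl member's gives the energy of a formal exchange: the methylsulfonyl member's reaction forwards, the formyl member's backwards. On going from M06-2X/def2-TZVP to ωB97M-V/def2-TZVP the reaction energy of the formyl member shifts by -3.3 kcal/mol, the one of the methylsulfonyl member by -3.0 kcal/mol; the difference reads -5.0 kcal/mol at M06-2X/def2-TZVP and -4.7 kcal/mol at ωB97M-V/def2-TZVP and so changes by 0.3 kcal/mol. Within the class (319 counted pairs from 277 reactions), the median sizes are 2.9 kcal/mol for the shift of a reaction energy and 0.3 kcal/mol for the change of a difference; in eight pairs out of ten the change stays at 0.7 kcal/mol or less; for the 234 pairs that can be ranked at M06-2X/def2-TZVP, the ranking at ωB97M-V/def2-TZVP is the same in 206, reversed in none and too close to call in 28; this pair is one of the pairs counted for the class. If a pair is a new one of this class, carry the difference at M06-2X/def2-TZVP over unchanged; eight times out of ten the difference at ωB97M-V/def2-TZVP lies within 0.7 kcal/mol of that; the ranking is kept in 206 of 234 ranked pairs; one reaction energy alone shifts by 2.9 kcal/mol in the median, at least double the 0.3 kcal/mol of a difference; what is measured is the change of level, not the error of either level. Held against that rule, this pair's difference changes by 0.3 kcal/mol, within the rule's 0.7 kcal/mol; at M06-2X/def2-TZVP as at ωB97M-V/def2-TZVP, the lower reaction energy belongs to the methylsulfonyl member.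

How often such an estimate holds was counted on some computed cases of the class; for further cases it may hold less often.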